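`[CH3:7][OH:1].CC(C)C/[CH:5]=[N:6]/C>>[CH2:7]=[O:1].CC(C)C[CH2:5][NH:6]C`

`[CH3:7][OH:1].COC(=O)c1ccc(/[CH:5]=[N:6]/C)cc1>>[CH2:7]=[O:1].COC(=O)c1ccc([CH2:5][NH:6]C)cc1`

Each of the two reactions drawn here, read from left to right, is an uncatalysed transfer of two hydrogens from an alcohol to an imine.

What stays the same in both: the alcohol is methanol, with carbon C7, oxygen O1, H7 as one of the hydrogens on C7, and H1 as the hydrogen on O1. The imine core is also shared. N6 carries a methyl group and is double-bonded to C5, and C5 carries one hydrogen of its own.

Bond changes, for the isobutyl member and the 4-(methoxycarbonyl)phenyl member alike: H7-C5 forms and H1-N6 forms, while H7-C7 breaks and O1-H1 breaks. C7-O1 rises to a double bond, and C5-N6 drops to a single bond.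

The one changed group sits directly on C5, an atom that gains a bond. In the isobutyl member, C5 is attached to the methylene end of an open chain of four carbons, which branches at its second carbon. In the 4-(methoxycarbonyl)phenyl member, C5 is attached to a benzene ring, and the ring has a methyl ester group para to C5. That ester is part of the changed group and stands well away from the named atoms, with the ring between it and C5.

Products: methanol becomes formaldehyde in both. The imine becomes a secondary amine in which N6 bears the former H1, its methyl group and C5, while C5 bears the former H7, its original hydrogen and the changed group.

All barriers here are electronic energies from one level, B3LYP-D3(BJ)/def2-SVP; the zero of both barriers is the separated molecules; gaps of 1.0 kcal/mol or less are left uncalled; each structure is the one optimised in the gas phase, with the solvent model added by a single-point calculation.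

The isobutyl member's barrier stands at 19.4 kcal/mol and the 4-(methoxycarbonyl)phenyl member's at 21.1 kcal/mol in the gas phase: the isobutyl member has the lower barrier, by 1.7 kcal/mol.

The barriers in a conductor-like polarizable continuum model of acetonitrile are 20.5 kcal/mol for the isobutyl member and 21.9 kcal/mol for the 4-(methoxycarbonyl)phenyl member, a gap of 1.4 kcal/mol with the isobutyl member as the lower.

The change from the gas phase to the conductor-like model of acetonitrile moves the isobutyl member's barrier by +1.1 kcal/mol and the 4-(methoxycarbonyl)phenyl member's by +0.8 kcal/mol; with its sign, as the 4-(methoxycarbonyl)phenyl member's barrier less the isobutyl member's, the gap reads +1.7 kcal/mol and then +1.4 kcal/mol: a move of 0.3 kcal/mol.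

Among 192 counted pairs that 189 reactions of the class form, the median size of a barrier's move is 1.3 kcal/mol, that of a gap's move 0.3 kcal/mol; 0.7 kcal/mol or less is the move of eight gaps in ten; of the 103 pairs with a called gap in the gas phase the order is the same in the conductor-like model of acetonitrile for 79, the other way round for none and too close to call for 24; this pair is among those counted.

When a further pair of the class is taken up, the gap in the conductor-like model of acetonitrile is estimated as the gap in the gas phase, plus or minus 0.7 kcal/mol in eight cases of ten; a single barrier is another matter: its median move, 1.3 kcal/mol, is at least twice the gap's, 0.3 kcal/mol; how true the continuum model is lies outside these numbers.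

Here the gap moves by 0.3 kcal/mol, which is within the allowance of 0.7 kcal/mol; the order of the two holds, with the isobutyl member the lower in the gas phase as in the conductor-like model of acetonitrile.

How often such an estimate holds was counted on some computed cases of the class; for further cases it may hold less often.

On the same geometries the more reliable ωB97M-V/def2-TZVP gives gas-phase barriers of 30.3 kcal/mol for the isobutyl member and 31.3 kcal/mol for the 4-(methoxycarbonyl)phenyl member.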